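For the step `C=C/[CH:4]=[N+:7](/C)[O-:1].CCC[C:3]#[N:8]>>C=C[C@@H:4]1[N:7](C)[O:1][C:3](CCC)=[N:8]1`, which bonds change, how high is the barrier, and what margin applies to a further step of the class?

The ring of atoms in which the bonds change has five members at the saddle point: O1, N7, C4, N8 and C3. As drawn, from left to right, this step is a 1,3-dipolar cycloaddition of a nitrone to a nitrile.

In the nitrone, C4 bears a vinyl group and one hydrogen and is double-bonded to N7. N7 carries a methyl group and the formal positive charge, and O1, bonded to N7, carries the formal negative charge. In the nitrile, C3 bears a propyl group and is triple-bonded to N8. Two bonds form: C4-N8 and O1-C3. C4-N7 drops to a single bond, and N8-C3 is a double bond in the product. The product carries neither formal charge; in it, C4 is a stereocentre bearing the vinyl group, the hydrogen and the new bond to N8, and C3 bears the propyl group and the new bond to O1.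

Both barriers count from the separated molecules, at B3LYP-D3(BJ)/def2-SVP in the gas phase, with geometries and harmonic frequencies of that level; in this class two molecules meet at the saddle point. Zero-point energy is what a molecule's vibrations keep at absolute zero; a barrier takes in its change from starting point to saddle point. This step has an electronic barrier of 14.3 kcal/mol; with zero-point energy it stands at 15.4 kcal/mol: a correction of +1.1 kcal/mol. In the 55 steps counted for this class the median correction is +1.5 kcal/mol, four in five from +1.1 kcal/mol to +1.7 kcal/mol; this step's correction lies at the lower end of that range. The rule to carry over: electronic barrier plus 1.5 kcal/mol gives the barrier with zero-point energy, within 0.4 kcal/mol for at least four in five counted steps. 14.3 kcal/mol plus 1.5 kcal/mol makes 15.8 kcal/mol; computed: 15.4 kcal/mol; the gap, 0.4 kcal/mol, lies inside the margin.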